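`COC[C:4]1=[CH:6][C@@H:3](C)[N:8]=[N:7][CH2:1]1`

Start with C3-N8 and C1-N7: these are the two bonds you have to break in this step, `COC[C:4]1=[CH:6][C@@H:3](C)[N:8]=[N:7][CH2:1]1>>COC[C:4](/[CH:6]=[CH:3]/C)=[CH2:1].[N:8]#[N:7]`. As drawn, from left to right, this step is a retro-Diels-Alder loss of dinitrogen from a 3,6-dihydropyridazine to a diene. What do you have on the left? One molecule, a ring of six atoms, four carbons and two nitrogens side by side. Walk it with me: C1 is a methylene carbon bonded to N7, N7 is double-bonded to N8, N8 is bonded to C3, C3 to C6, C6 is double-bonded to C4, and C4 is bonded to C1. C3 carries a methyl group and one hydrogen, and it is a stereocentre. C4 carries a methoxymethyl group, and C6 carries one hydrogen. And on the right? Two molecules. One is dinitrogen, where N7-N8 is a triple bond. The other is an open-chain diene with C1 as its methylene end. Which bonds are new? No new pair of atoms is joined. The C3-C6 double bond of the diene is drawn trans. In the carbon chain, C4-C1 rises to a double bond, C3-C6 rises to a double bond, and C6-C4 drops to a single bond. Electronic energies in the gas phase are used throughout; each reaction energy is taken between the separate, relaxed molecules of the two sides; both levels are run on one set of geometries, from B3LYP-D3(BJ)/def2-SVP. The reaction energy of this step is -32.1 kcal/mol at B3LYP-D3(BJ)/def2-SVP, -35.9 kcal/mol at ωB97M-V/def2-TZVP; the shift is -3.8 kcal/mol. Over 345 counted steps of this class, the median shift is -5.0 kcal/mol, with eight of ten between -6.5 kcal/mol and -3.4 kcal/mol; this step is among those counted and lies inside that span. Given a further step of the class, the class's rule gives that step's reaction energy at ωB97M-V/def2-TZVP as the one at B3LYP-D3(BJ)/def2-SVP less 5.0 kcal/mol, usually to within 1.6 kcal/mol (how far that span reaches from its median); such a margin covers the move from one level to the other and says nothing of the error left at the second. On this step: -32.1 kcal/mol less 5.0 kcal/mol gives -37.1 kcal/mol; the value computed at ωB97M-V/def2-TZVP is -35.9 kcal/mol; the two values lie 1.2 kcal/mol apart, inside the margin.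

How often such an estimate holds was counted on some computed cases of the class; for further cases it may hold less often.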